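What sits on the reacting atoms, before anything is assumed? The step as drawn is `[CH2:1]=[N+:7]=[N-:8].C[Si](C)(C)C[C:3]#[CH:6]>>C[Si](C)(C)C[C:3]1=[CH:6][N:8]=[N:7][CH2:1]1`. C3 bears a trimethylsilylmethyl group and C6 bears a hydrogen. C1 is the methylene end of the diazo unit, with N7 next to it and N8 at the other end. Which bonds must change? Two bonds form, C1-C3 and N8-C6. C1-N7 drops to a single bond, and C3-C6 is drawn triple on the left and double on the right. The drawn product holds a ring of five atoms.

As drawn, from left to right, this step is a 1,3-dipolar cycloaddition of a diazo compound to an alkyne.

What should one expect from the structures alone? The forecaster reasoned that an unactivated alkyne should be a sluggish partner for diazomethane. It expected a climb above that of an ester-activated alkyne. The forecaster argued that trading two pi bonds for two sigma bonds should make the step exothermic. It also thought, mistakenly, that a more stable tautomer of the product should temper the release somewhat; such a tautomer has no bearing on the energy of the step as drawn.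

A sceptic first asks what any energy here refers to. Throughout, energies are given in electronic energy at ωB97M-V/def2-TZVP//B3LYP-D3(BJ)/def2-SVP in the gas phase and a barrier is counted from the separated molecules, unless something else is named. How high, then, is the saddle point? The calculation gives a barrier that comes to 18.9 kcal/mol above the separated molecules, in electronic energy at ωB97M-V/def2-TZVP//B3LYP-D3(BJ)/def2-SVP in the gas phase. The blind forecast of 17.0 kcal/mol for the barrier in electronic energy above the separated molecules at ωB97M-V/def2-TZVP//B3LYP-D3(BJ)/def2-SVP in the gas phase came out 1.9 kcal/mol too low, which counts as a hit.

From where is that climb counted? A second starting point is the complex that the two partners form. From it the same saddle point has a barrier that comes to 22.6 kcal/mol above the complex of the two partners, in electronic energy at ωB97M-V/def2-TZVP//B3LYP-D3(BJ)/def2-SVP in the gas phase. How far apart do the two zeros lie? Counted from the complex of the two partners the barrier in electronic energy at B3LYP-D3(BJ)/def2-SVP in the gas phase is 5.1 kcal/mol higher than counted from the separated molecules. One caution: in a basis of this size each partner borrows the other's basis functions once the two are close, which lowers the complex and the transition state by a few kcal/mol against the separated molecules (basis-set superposition).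

Does the height depend on the method applied to one set of geometries? Level after level on the same structures (the saddle point and the minima on both sides, from B3LYP-D3(BJ)/def2-SVP), the barrier in electronic energy above the separated molecules in the gas phase reads 15.4 kcal/mol at B3LYP-D3(BJ)/def2-SVP, 20.0 kcal/mol at B3LYP/6-31G(d), 18.5 kcal/mol at M06-2X/6-311+G(d,p), 19.0 kcal/mol at ωB97X-D/6-311+G(d,p) and 18.9 kcal/mol at ωB97M-V/def2-TZVP. What has to be known next is each shift against the geometry's own level. Taking them one method at a time, going from B3LYP-D3(BJ)/def2-SVP to B3LYP/6-31G(d)//B3LYP-D3(BJ)/def2-SVP, in electronic energy in the gas phase, raises the barrier, counted from the separated molecules, by 4.6 kcal/mol. The next comparison has the same reference: going from B3LYP-D3(BJ)/def2-SVP to M06-2X/6-311+G(d,p)//B3LYP-D3(BJ)/def2-SVP, in electronic energy in the gas phase, raises the barrier, counted from the separated molecules, by 3.1 kcal/mol. The last one completes the set: going from B3LYP-D3(BJ)/def2-SVP to ωB97X-D/6-311+G(d,p)//B3LYP-D3(BJ)/def2-SVP, in electronic energy in the gas phase, raises the barrier, counted from the separated molecules, by 3.6 kcal/mol.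

And does a surrounding medium move the saddle point? At B3LYP-D3(BJ)/def2-SVP, in electronic energy, a conductor-like polarizable continuum model of acetonitrile in place of the gas phase raises the barrier, counted from the separated molecules, by 1.3 kcal/mol. The second model of that solvent answers separately: at B3LYP-D3(BJ)/def2-SVP, in electronic energy, the SMD (solvation model based on density) continuum model of acetonitrile in place of the gas phase moves the barrier, counted from the separated molecules, by 0.2 kcal/mol: the two values count as about the same. What of the other solvent? At B3LYP-D3(BJ)/def2-SVP, in electronic energy, a conductor-like polarizable continuum model of toluene in place of the gas phase moves the barrier, counted from the separated molecules, by 0.8 kcal/mol: the two values count as about the same. Its second model completes the check: at B3LYP-D3(BJ)/def2-SVP, in electronic energy, the SMD (solvation model based on density) continuum model of toluene in place of the gas phase moves the barrier, counted from the separated molecules, by 0.0 kcal/mol: the two values count as about the same.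

Where does the step lead? The step ends with a reaction energy that comes to -55.4 kcal/mol between the separate, relaxed molecules of the two sides, in electronic energy at ωB97M-V/def2-TZVP//B3LYP-D3(BJ)/def2-SVP in the gas phase. The blind forecast of -45.0 kcal/mol for the reaction energy in electronic energy between the separate, relaxed molecules of the two sides at ωB97M-V/def2-TZVP//B3LYP-D3(BJ)/def2-SVP in the gas phase came out 10.4 kcal/mol too high. The path spans a reaction energy that comes to -51.8 kcal/mol between the minima at the two ends of the path, in electronic energy at ωB97M-V/def2-TZVP//B3LYP-D3(BJ)/def2-SVP in the gas phase. The same two minima give a reaction energy that comes to -48.9 kcal/mol between the minima at the two ends of the path, in electronic energy at B3LYP-D3(BJ)/def2-SVP in the gas phase.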